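`CC(C)(C1CC1)[C:3]#[CH:1].C1CO[BH:4]O1`

Student: When people quote the barrier of this step, which number do they mean?

Tutor: Start with the bonds to name: C3-B4, C1-H4 and B4-H4, with the atoms labelled in `CC(C)(C1CC1)[C:3]#[CH:1].C1CO[BH:4]O1>>CC(C)(C1CC1)[C:3](=[CH2:1])[B:4]1OCCO1`. Read from left to right, C3-B4 forms, C1-H4 forms and B4-H4 breaks. H4 leaves boron and ends on C1, the terminal carbon. C3-C1 is drawn triple on the left and double on the right. C3 carries a carbon with two methyl groups and a cyclopropyl ring. The boron reagent is a five-membered ring of boron, two oxygen atoms and two carbon atoms.

As drawn, from left to right, this step is a hydroboration of an alkyne by a free monomeric borane, boron and hydrogen adding to one side over four centres.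

Now three questions are open. How high does the saddle point stand? How does that height move from one kind of energy to the next? From which starting point is it counted?

We need a convention before any number: unless the sentence names something else, read every energy as electronic energy at ωB97M-V/def2-TZVP on geometries from B3LYP-D3(BJ)/def2-SVP in the gas phase and every barrier as measured from the separated molecules. On that footing the step has a barrier of 33.7 kcal/mol at ωB97M-V/def2-TZVP//B3LYP-D3(BJ)/def2-SVP in the gas phase, in electronic energy, above the separated molecules.

Now walk along the kinds of energy, one at a time. The next rung is a barrier of 34.1 kcal/mol at ωB97M-V/def2-TZVP//B3LYP-D3(BJ)/def2-SVP in the gas phase, in electronic energy with zero-point energy, above the separated molecules. Then comes a barrier of 33.5 kcal/mol at ωB97M-V/def2-TZVP//B3LYP-D3(BJ)/def2-SVP in the gas phase, in enthalpy, above the separated molecules.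

The free energy of activation is the difference in Gibbs free energy between the transition state and the starting point of the count, and it is the quantity that enters a rate expression.

For this step the calculation gives a barrier of 47.0 kcal/mol at ωB97M-V/def2-TZVP//B3LYP-D3(BJ)/def2-SVP in the gas phase, in free energy (harmonic, 1 atm), above the separated molecules. A different treatment of the low modes brings a barrier of 47.3 kcal/mol at ωB97M-V/def2-TZVP//B3LYP-D3(BJ)/def2-SVP in the gas phase, in free energy (low modes after Grimme, 1 atm), above the separated molecules. Changing the standard state brings a barrier of 45.1 kcal/mol at ωB97M-V/def2-TZVP//B3LYP-D3(BJ)/def2-SVP in the gas phase, in free energy (harmonic, 1 M), above the separated molecules. With both changes in place, the step shows a barrier of 45.4 kcal/mol at ωB97M-V/def2-TZVP//B3LYP-D3(BJ)/def2-SVP in the gas phase, in free energy (low modes after Grimme, 1 M), above the separated molecules.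

That leaves the starting point. Every barrier so far starts at the separated molecules. The two partners also form a complex, and the count can begin there instead. From that complex, the step has a barrier of 38.5 kcal/mol at ωB97M-V/def2-TZVP//B3LYP-D3(BJ)/def2-SVP in the gas phase, in electronic energy, above the complex of the two partners. The same complex also serves as zero for a barrier of 41.2 kcal/mol at ωB97M-V/def2-TZVP//B3LYP-D3(BJ)/def2-SVP in the gas phase, in free energy (harmonic, 1 M), above the complex of the two partners. Counted from the complex of the two partners the barrier in electronic energy at B3LYP-D3(BJ)/def2-SVP in the gas phase is 6.8 kcal/mol higher than counted from the separated molecules. One caution: in a basis of this size each partner borrows the other's basis functions once the two are close, which lowers the complex and the transition state by a few kcal/mol against the separated molecules (basis-set superposition).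

Last, look at where the step leads. The path has a reaction energy of -39.7 kcal/mol at ωB97M-V/def2-TZVP//B3LYP-D3(BJ)/def2-SVP in the gas phase, in electronic energy, between the minima at the two ends of the path. The calculation also yields a reaction energy of -41.8 kcal/mol at B3LYP-D3(BJ)/def2-SVP in the gas phase, in electronic energy, between the minima at the two ends of the path.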